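Seeing only the drawing, one would look at the two ends of the chain. I write the step down: `C[C:7](/[CH:8]=[N:5]/c1ccc(Cl)cc1)=[N+:2]=[N-:1]>>C[c:7]1[cH:8][n:5](-c2ccc(Cl)cc2)[n:1][n:2]1`. The step drawn here, read from left to right, is a ring closure of an alpha-diazoimine to a 1,2,3-triazole.

Now I read the drawing. N1 is the terminal nitrogen of the diazo group, and N2 is the nitrogen next to it. C7 carries the methyl group and joins N2 to C8. C8 carries one hydrogen and is double-bonded to N5. N5 carries the para-chlorophenyl ring. The product has a five-membered ring. N5-N1 forms, and it is the one new bond. Nothing breaks. I fix that and go on to what the forecaster made of these structures.

The forecaster mistook N1 for the nucleophilic end of the diazo dipole; that end is the carbon, C7. The forecaster wrongly thought N5 electrophilic because the chlorophenyl ring would draw density away from it; this imine nitrogen, with its lone pair, is nucleophilic. From those mistaken premises it reasoned that the closing pair would be well matched. The forecaster argued that the imine geometry would let the five atoms come together at no costly rotation. The main cost should be the bending of the near-linear diazo unit, and the reorganization of charge should add to it. From that cost the forecaster inferred a figure for the barrier. The forecaster expected a large driving force because an open diazo compound would become an aromatic heterocycle. A step so strongly downhill should have an early transition state. The forecaster concluded that the forming N5-N1 bond would still be long there, and it guessed a figure for that length too.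

Now I go to the calculation, one quantity at a time, energy first. The level is ωB97M-V/def2-TZVP//B3LYP-D3(BJ)/def2-SVP in the gas phase and the energies are given in electronic energy, unless something else is named; a barrier is counted from the minimum at the reactant end of the path.

How high is the climb? The calculation gives a 9.0 kcal/mol barrier in electronic energy above the minimum at the reactant end of the path at ωB97M-V/def2-TZVP//B3LYP-D3(BJ)/def2-SVP in the gas phase. The blind forecast of 12.0 kcal/mol for the barrier in electronic energy above the minimum at the reactant end of the path at ωB97M-V/def2-TZVP//B3LYP-D3(BJ)/def2-SVP in the gas phase was 3.0 kcal/mol too high.

What does the whole closure release? Next comes a reaction energy of -25.5 kcal/mol in electronic energy between the minima at the two ends of the path at ωB97M-V/def2-TZVP//B3LYP-D3(BJ)/def2-SVP in the gas phase.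

I move from energy to geometry. The optimised structure has N5-N1 at 2.29 Å at the transition state. The forecast of 2.10 Å for N5-N1 was 0.19 Å too short. For the closed ring I take N5-N1 at 1.35 Å at the product end of the path.

How far have the bonds come? By bond order is meant the Wiberg bond order in the IAO basis, by charge the IAO charge, at B3LYP-D3(BJ)/def2-SVP. I start with the two nitrogen bonds, which show an N5-N1 bond order of 0.30 at the transition state and an N2-N1 bond order of 2.23. The two bonds around C8 carry a C8-C7 bond order of 1.23 and an N5-C8 bond order of 1.63. I put the new bond into a single figure. N5-N1 has made 20% of its change in bond order.

I still need the shape of the path. Along the path the bonds change in one stage. One question remains: where does the saddle point stand on that path? The blind forecast that the transition state would be early holds: the saddle point is early.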